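`COC(=O)[C@H]1[C@H](C(C)C)[C@@H:6]2[N:3]=[N:7][C@H:4]1[CH:5]=[N:1]2`

Start with what sits where. C4 and C6 are the two bridgeheads, and each carries one nitrogen of a bridge, N3 on C6 and N7 on C4, with a nitrogen-nitrogen double bond between them. C6 is also bonded to N1, and its carbon neighbour on the other side holds the isopropyl group. C4 is also bonded to C5, and its carbon neighbour holds the methyl ester group. Those two substituted carbons are bonded to each other. C5 and N1 are joined by a double bond, so a short imine link runs between the bridgeheads as well.

The whole step as drawn: `COC(=O)[C@H]1[C@H](C(C)C)[C@@H:6]2[N:3]=[N:7][C@H:4]1[CH:5]=[N:1]2>>COC(=O)[C@H]1[C@H](C(C)C)[CH:6]=[N:1][CH:5]=[CH:4]1.[N:7]#[N:3]`.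

As drawn, from left to right, this step is a retro-Diels-Alder loss of dinitrogen from the bicyclic adduct of an azine and an alkene.

Two bonds break, C4-N7 and N3-C6. C4-C5 rises to a double bond and C6-N1 rises to a double bond, while N1-C5 drops to a single bond. N3 and N7 leave as dinitrogen, drawn with a triple bond.

The forecaster pictured a single concerted passage with no intermediate. It reasoned that loosening C4-N7 would put radical character over C4, C5 and N1, with the nitrogen taking much of it. It argued, mistakenly, that C6 would have only the neighbouring nitrogen lone pair for support; radical character at C6 would in fact spread through the N1-C5 double bond onto C5. The forecaster expected C4-N7 to lengthen first and N3-C6 to follow in the same motion. The forecaster reasoned that the step would release much energy as dinitrogen leaves, so the transition state should come early. Both carbon-nitrogen bonds should then be only partly stretched there. The forecaster also guessed a value for the barrier on the same reasoning.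

For everything below, energies are given in electronic energy at B3LYP-D3(BJ)/def2-SVP in the gas phase, unless something else is named, and a barrier is counted from the minimum at the reactant end of the path. Charges are IAO charges and bond orders are Wiberg bond orders in the IAO basis.

Where does the transition state lie? The transition state comes at 27% of the stretch of the path in which the bonds change. Watch C4-N7 and N3-C6 here: 27% into the stretch of the path in which the bonds change, the electronic energy at B3LYP-D3(BJ)/def2-SVP in the gas phase stands at 7.6 kcal/mol above the minimum at the reactant end of the path; C4-N7 is 1.87 Å long (bond order 0.55), N3-C6 is 1.78 Å long (0.60). The blind forecast that the transition state would be early holds: the two breaking bonds have made 39% of their change in bond order at the transition state, on average: by that measure (under 40% early, over 60% late) it is early; where it lies on the way, in per cent of the stretch, is another measure.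

For the height of the climb, the calculation gives a barrier of 10.9 kcal/mol in electronic energy above the minimum at the reactant end of the path at ωB97M-V/def2-TZVP//B3LYP-D3(BJ)/def2-SVP in the gas phase, and beside it a barrier of 7.6 kcal/mol in electronic energy above the minimum at the reactant end of the path at B3LYP-D3(BJ)/def2-SVP in the gas phase. The blind forecast of 23.0 kcal/mol for the barrier in electronic energy above the minimum at the reactant end of the path at B3LYP-D3(BJ)/def2-SVP in the gas phase came out 15.4 kcal/mol too high.

Which of C4-N7 and N3-C6 changes first? C4-N7 is half changed at 33% of the stretch of the path in which the bonds change; N3-C6 is half changed at 36% of that stretch. The blind forecast that C4-N7 would change before N3-C6 along the path stays open: the calculation does not settle it.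

How many stages does the path run in? The forecast that the path would run in one stage holds: the path runs in one stage.

Now C4-N7 and N3-C6 once again: 77% into the stretch of the path in which the bonds change, the electronic energy at B3LYP-D3(BJ)/def2-SVP in the gas phase stands at 13.1 kcal/mol below the minimum at the reactant end of the path; C4-N7 is 2.34 Å long (bond order 0.10), N3-C6 is 2.29 Å long (0.11).

The point at 77% of that stretch is not the path's end: its energy stands 18.5 kcal/mol above the minimum at the product end of the path. The step has a reaction energy in electronic energy between the minima at the two ends of the path at B3LYP-D3(BJ)/def2-SVP in the gas phase that comes to -31.6 kcal/mol.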